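Start with the ring of atoms where the bonds change, and read it off the drawing: `[CH:3]#[N+:8][NH-:2].COC[C:4](C(=O)OC)=[O:5]>>COC[C@:4]1(C(=O)OC)[NH:2][N:8]=[CH:3][O:5]1`. The step drawn here, read from left to right, is a 1,3-dipolar cycloaddition of a nitrile imine to a carbonyl group. The left side has two molecules. The nitrile imine `[CH:3]#[N+:8][NH-:2]` is a chain of C3, N8 and N2, with a triple bond C3-N8, a formal plus charge on N8 and a formal minus charge on N2. C3 and N2 each carry one hydrogen. The partner `COC[C:4](=[O:5])C(=O)OC` is a keto ester, and its ketone carbon C4 is double-bonded to O5. C4 also carries a methoxymethyl group and a methyl ester group. The right side has one neutral molecule, `COC[C@:4]1(C(=O)OC)[NH:2][N:8]=[CH:3][O:5]1`. Its ring has five members, in the order O5, C3, N8, N2, C4. Two bonds are new: C3-O5 forms at one end of the chain, and N2-C4 forms at the other. O5-C4 drops to a single bond, and C3-N8 is drawn as a double bond on the product side. The formal charges on N8 and N2 are gone. C4 is a stereocentre in the product, and the drawing gives one configuration there. The level is B3LYP-D3(BJ)/def2-SVP in the gas phase, for geometries and harmonic frequencies too; both reaction energies are differences between the separate, relaxed molecules of the two sides, product side less reactant side; in this class two molecules become one; free energies are for ideal gases at 298.15 K, each species at 1 atm. The electronic reaction energy of this step, -54.9 kcal/mol, becomes -36.2 kcal/mol in free energy: the correction amounts to +18.7 kcal/mol. The entropy term alone comes to +14.4 kcal/mol: the product is one molecule where two moved and turned freely, and that motion is now vibration; the remaining +4.3 kcal/mol of the correction comes from zero-point energy and thermal enthalpy. For the 22,021 computed steps of whatever class in which two molecules become one, the largest with 28 non-hydrogen atoms, the median correction is +18.1 kcal/mol, four in five from +16.1 kcal/mol to +19.7 kcal/mol; for a similar step of a class not counted here: add 18.1 kcal/mol to its electronic reaction energy; margin 2.0 kcal/mol. That margin comes from the classes counted, most of them cycloadditions, and does not hold for every class: many steps that join two molecules add only about 15 kcal/mol. The 67 steps counted for this class have their median correction at +19.0 kcal/mol, and four in five of the corrections lie between +17.7 kcal/mol and +20.1 kcal/mol; this step lies inside that range. Knowing the class sharpens the estimate: add 19.0 kcal/mol to the electronic reaction energy of a further step to reach the one in free energy, margin 1.3 kcal/mol (how far that range reaches from its median); neither margin says how accurate a reaction energy is at this level: each measures the spread of the correction. This step by the coarser rule: -36.8 kcal/mol, against -36.2 kcal/mol from the calculation, a gap of 0.6 kcal/mol, inside that rule's margin of 2.0 kcal/mol. By the class's median, -54.9 kcal/mol plus 19.0 kcal/mol, the estimate for this step is -35.9 kcal/mol: a gap of 0.3 kcal/mol to the computed -36.2 kcal/mol, inside the class's margin of 1.3 kcal/mol; of the two the class's rule lands nearer.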